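`C/[C:5]([CH:1]=[C:8]=N)=[CH:3]\N`

Notes to self on the ring closure. One bond has to be made: C3-C8 forms. Nothing breaks outright. In the drawn structures C5-C3 drops to a single bond, C5-C1 rises to a double bond, and C1-C8 drops to a single bond.

The labelled reaction is `C/[C:5]([CH:1]=[C:8]=N)=[CH:3]\N>>[H]/N=[C:8]1\[CH:1]=[C:5](C)[CH:3]1N`. The open chain `C/[C:5]([CH:1]=[C:8]=N)=[CH:3]\N` runs C3, C5, C1, C8. C3 carries the amino group, C5 carries the methyl group, and C8 is the carbon that also holds a double bond to the terminal nitrogen. Joining the two chain ends closes a four-membered carbon ring in `[H]/N=[C:8]1\[CH:1]=[C:5](C)[CH:3]1N`, with the imine nitrogen left outside the ring on C8 and the amino group still on C3. At the saddle point the reacting atoms form a ring of four atoms: C3, C5, C1 and C8.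

The saddle point and the minima on both sides of it were optimised at B3LYP-D3(BJ)/def2-SVP. Every other level here is a single point on those geometries.

Questions to keep open while reading on. How high is the climb to the saddle point? How much does that number move when the functional changes, and when the basis set changes along with it? Which way does each shift go? And what does the dispersion term do by itself?

Convention for what comes next: energies are given in electronic energy at B3LYP-D3(BJ)/def2-SVP in the gas phase, unless something else is named, and a barrier is counted from the minimum at the reactant end of the path.

Starting with the geometry's own level, the calculation gives a 28.1 kcal/mol barrier in electronic energy above the minimum at the reactant end of the path at B3LYP-D3(BJ)/def2-SVP in the gas phase. For the ends of the path it gives a reaction energy of 0.9 kcal/mol in electronic energy between the minima at the two ends of the path at B3LYP-D3(BJ)/def2-SVP in the gas phase.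

Next, the same functional and basis set with the dispersion term taken out. Here the calculation gives a 28.5 kcal/mol barrier in electronic energy above the minimum at the reactant end of the path at B3LYP/def2-SVP//B3LYP-D3(BJ)/def2-SVP in the gas phase. As for the correction itself, at B3LYP-D3(BJ)/def2-SVP, in electronic energy, the D3(BJ) dispersion term moves the barrier, counted from the minimum at the reactant end of the path, by 0.4 kcal/mol, which counts as about the same.

Now the second functional, which comes with the other basis set. The calculation gives a 30.3 kcal/mol barrier in electronic energy above the minimum at the reactant end of the path at M06-2X/def2-TZVP//B3LYP-D3(BJ)/def2-SVP in the gas phase. Against the starting level, going from B3LYP-D3(BJ)/def2-SVP to M06-2X/def2-TZVP//B3LYP-D3(BJ)/def2-SVP, in electronic energy in the gas phase, raises the barrier, counted from the minimum at the reactant end of the path, by 2.2 kcal/mol. The ends of the path come out with a reaction energy of 0.3 kcal/mol in electronic energy between the minima at the two ends of the path at M06-2X/def2-TZVP//B3LYP-D3(BJ)/def2-SVP in the gas phase.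

Then the third functional, in that same basis set. The calculation gives a 28.8 kcal/mol barrier in electronic energy above the minimum at the reactant end of the path at ωB97M-V/def2-TZVP//B3LYP-D3(BJ)/def2-SVP in the gas phase, and for the two ends a reaction energy of -2.7 kcal/mol in electronic energy between the minima at the two ends of the path at ωB97M-V/def2-TZVP//B3LYP-D3(BJ)/def2-SVP in the gas phase. For the barrier, going from B3LYP-D3(BJ)/def2-SVP to ωB97M-V/def2-TZVP//B3LYP-D3(BJ)/def2-SVP, in electronic energy in the gas phase, moves the barrier, counted from the minimum at the reactant end of the path, by 0.7 kcal/mol, which counts as about the same.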